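Notes on the methyl addition. What the forecaster could see: the drawn structures, the bonds that change, the level, the medium and what was asked. What it could not see: any number from the calculation.

The step as drawn: `[c:7]1(ccc[c:8](-c2nnnn2CC)[cH:2]1)NC(=O)c1cc2c([nH]1)cccc2.[CH3:3]>>O=C(N[C:7]1=CC=C[C:8]([C@@H:2]1[CH3:3])c1nnnn1CC)c1cc2c(cccc2)[nH]1`

In kind, the step is an addition of a small carbon radical to a carbon of a six-membered aromatic ring.

Reading the labels: C3 is the methyl carbon, and C2 is the ring carbon bearing a hydrogen. C2 lies between C7, which bears the amide nitrogen, and C8, which bears the tetrazole ring. C2-C3 forms.

The forecaster reasoned that C2 should turn from flat to tetrahedral. It expected the strong new carbon-carbon bond to make the step exothermic. It also expected an early transition state with the methyl carbon well off the ring.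

The forecaster reasoned that attack at C2 should place the unpaired spin on C8, on C7 and on the carbon para to C2. It expected the tetrazole ring to give real stabilisation to the spin on C8. It reasoned that an electron-poor tetrazole should also suit a slightly nucleophilic methyl radical. The amide nitrogen on C7 was thought to add a small further benefit. The forecaster assumed that the two flanking substituents would cost a little on approach, and it judged that this might partly cancel the electronic gain.

The forecaster reasoned that joining two species into one should cost translational and rotational entropy on top of the electronic barrier.

For the forming bond, the forecaster reasoned that the stabilising substituent should make the transition state slightly earlier, and it judged the C2-C3 distance from that.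

Now the calculation.

Barriers start from the separate molecules, as gas-phase free energy (1 atm, 298 K, Grimme's treatment of low modes).

The energies and coordinates are those of the neural network potential OrbMol v2.

How high is the climb? This step has a barrier that comes to 16.9 kcal/mol. A single initial conformer lies behind the barrier.

The blind forecast of 17.0 kcal/mol for the barrier proved 0.1 kcal/mol too high.

The ring bonds at C2 come next. In the calculation they appear as C8-C2 at 1.39 Å in the path's first minimum and C7-C2 at 1.39 Å at the reactant end of the path. Then comes C8-C2 at 1.41 Å at the saddle point, beside C7-C2 at 1.41 Å at the saddle point. Then comes C8-C2 at 1.50 Å at the product end of the path, beside a C7-C2 separation of 1.50 Å at the path's product end.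

Now the new bond, which shows C2-C3 of length 1.55 Å at the end of the path. Set against that stands C2-C3 at 2.21 Å at the saddle.

The forecast of 2.27 Å for C2-C3 turned out 0.06 Å too long. The potential approximates ωB97M-V in def2-TZVPD. A fit to DFT on steps of this kind raised the energy of the separated reactants by four tenths of a kcal/mol.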